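I start with the drawing: `C[N+:8](C)(C)[N-:3][C:2](=[O:7])[c:9]1c(F)c(F)c(F)c(F)c1F>>C[N:8](C)C.Fc1c(F)c(F)[c:9]([N:3]=[C:2]=[O:7])c(F)c1F`. N8 carries three methyl groups and a formal positive charge. N3 sits right beside it with a formal negative charge. C2 is bonded to N3, double-bonded to O7 and single-bonded to C9. C9 belongs to a pentafluorophenyl ring. That ring has six carbons, and five of them bear fluorine.

As drawn, from left to right, this step is a Curtius-type rearrangement of an N-acyl aminimide, the carbon group passing from the acyl carbon to nitrogen as the tertiary amine leaves.

What has to change? I go through the drawn bonds one by one. C9-N3 forms. C9-C2 breaks. N3-N8 breaks. C2-N3 rises to a double bond. I settle the yardstick now, since I will need it soon. Charges are IAO charges and bond orders are Wiberg bond orders in the IAO basis, at B3LYP-D3(BJ)/def2-SVP.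

Now the forecaster's picture, taken from the structures alone. The forecaster reasoned that a stable neutral amine on a formally positive nitrogen would leave easily. It expected heterolysis of N3-N8 to be the easiest motion. It pictured an electron-poor N3 that would pull the ring across. The forecaster thought the heavily fluorinated ring would be a poor donor, so the aryl shift should lag. At the saddle point it expected a stretched N3-N8 bond and a C9-N3 bond still only partly made. It expected N3-N8 to be further along than C9-N3 in bond order. For the height, the forecaster reasoned that such thermal decompositions would need sustained heating. It argued that the fluorinated ring would raise the cost of the shift further.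

Now I go to the geometry. The breaking bonds begin with N3-N8 at 1.47 Å at the reactant end of the path and C9-C2 at 1.52 Å. The new bond aims for C9-N3 at 1.38 Å at the product end of the path. The optimised saddle point has C9-N3 at 1.83 Å and C9-C2 at 1.66 Å and N3-N8 at 2.16 Å at the transition state. On the forming bond, the forecast of 2.05 Å for C9-N3 is 0.22 Å longer than the calculated value. The forecast of 1.95 Å for N3-N8 is 0.21 Å shorter than the calculated value.

How far has each bond come? N3-N8 has made 72% of its change in bond order. C9-N3 has made 39% of its change in bond order. C9-C2 has made 37% of its change in bond order. The blind forecast that N3-N8 would be further along than C9-N3 at the transition state holds: N3-N8 is further along than C9-N3 at the transition state. I want the sequence too. Along the path C9-N3 lags behind N3-N8, and along the path N3-N8 changes before C9-C2. I look at C2 next, where the chain to O7 is taking shape. Around that carbon the saddle point has a bond order of 1.61 for C2-N3 at the transition state and a bond order of 1.70 for C2-O7.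

Where does this point lie between the two ends? The saddle point is central. The three forming and breaking bonds have made 49% of their change in bond order on average at the transition state. As for the course of the path, the path runs in one stage, with a synchronicity of 0.77 at the transition state.

Only now do I ask for the height. Barriers are counted from the reactant at its lowest located minimum; unless something else is named they are given in electronic energy with zero-point energy, in the gas phase, at PBE0-D3(BJ)/def2-TZVP//B3LYP-D3(BJ)/def2-SVP. The climb comes out as a barrier of 30.3 kcal/mol in electronic energy with zero-point energy above the reactant at its lowest located minimum at PBE0-D3(BJ)/def2-TZVP//B3LYP-D3(BJ)/def2-SVP in the gas phase. The blind forecast of 32.0 kcal/mol for the barrier in electronic energy with zero-point energy above the reactant at its lowest located minimum at PBE0-D3(BJ)/def2-TZVP//B3LYP-D3(BJ)/def2-SVP in the gas phase lies 1.7 kcal/mol over the calculated value and counts as a hit.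

Last question: where does the step end? It ends at a -18.6 kcal/mol reaction energy in electronic energy with zero-point energy between the separate, relaxed molecules of the two sides at PBE0-D3(BJ)/def2-TZVP//B3LYP-D3(BJ)/def2-SVP in the gas phase.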